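`C[O:6][C@@H:8](O)[C@@H:1]1O[C@H:3]1C`

Let us begin with what stands on the board. C8 bears two oxygen groups, a methoxy group through O6 and a hydroxyl group, and C8 is joined to C1. C1 is a carbon of a three-membered ring that is closed by C3 and a ring oxygen. C3, the other ring carbon, carries a methyl group. The reaction as drawn is `C[O:6][C@@H:8](O)[C@@H:1]1O[C@H:3]1C>>C[O:6][C@@H:1]1O[C@@H:3](C)[C@@H:8]1O`.

Now we read across the arrow. On the right the methoxy group stands on C1. C8 keeps its hydroxyl group, C3 keeps its methyl group, and C8 is joined to both C1 and C3. The ring on the right has four members: C1, the ring oxygen, C3 and C8. So two bonds form, C8-C3 and C1-O6, and two break, C1-C3 and C8-O6. At the transition state the reacting atoms C1, C3, C8 and O6 form a ring of four atoms. The path has a single stage.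

We want to walk this path with energies and bonds in hand, so we fix our terms. Barriers are counted from the minimum at the reactant end of the path; unless something else is named they are given in electronic energy, in the gas phase, at B3LYP-D3(BJ)/def2-SVP, and bond orders are Wiberg bond orders in the IAO basis.

We put our eyes on O6 and its two partners, C8 and C1. 24% into the stretch of the path in which the bonds change, the electronic energy at B3LYP-D3(BJ)/def2-SVP in the gas phase stands at 51.0 kcal/mol above the minimum at the reactant end of the path; C8-C3 is 2.51 Å long (bond order 0.01), C1-O6 is 2.21 Å long (0.04), C1-C3 is 1.47 Å long (0.93), C8-O6 is 2.04 Å long (0.59).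

Do the bonds change together or one after the other? Along the path C8-C3 lags behind C8-O6, and along the path C1-O6 lags behind C8-O6.

Where does the transition state lie? The transition state lies at 57% of the stretch of the path in which the bonds change. Judged by how far the bond changes have come at the transition state, 50% on average (under 40% early, over 60% late), the transition state is central; the per cent of the stretch says where it lies on the way, which is another measure.

What do the four bonds between C1, C3, C8 and O6 show at that point? 57% into the stretch of the path in which the bonds change, the electronic energy at B3LYP-D3(BJ)/def2-SVP in the gas phase stands at 88.7 kcal/mol above the minimum at the reactant end of the path; C8-C3 is 2.40 Å long (bond order 0.22), C1-O6 is 1.85 Å long (0.38), C1-C3 is 1.80 Å long (0.43), C8-O6 is 2.28 Å long (0.20).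

Which of the two breaking bonds, C1-C3 or C8-O6, has come further there? C8-O6 is further along than C1-C3 at the transition state.

How high does the transition state stand? The calculation finds an 88.7 kcal/mol barrier in electronic energy above the minimum at the reactant end of the path at B3LYP-D3(BJ)/def2-SVP in the gas phase, and beside it stands a 95.6 kcal/mol barrier in electronic energy above the minimum at the reactant end of the path at ωB97M-V/def2-TZVP//B3LYP-D3(BJ)/def2-SVP in the gas phase.

We turn to C1-O6 and C8-C3, the two new bonds, and to the methoxy oxygen O6 on C1. 98% into the stretch of the path in which the bonds change, the electronic energy at B3LYP-D3(BJ)/def2-SVP in the gas phase stands at 45.5 kcal/mol above the minimum at the reactant end of the path; C8-C3 is 2.08 Å long (bond order 0.76), C1-O6 is 1.39 Å long (0.98), C1-C3 is 2.12 Å long (0.04), C8-O6 is 2.44 Å long (0.04).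

The point at 98% of that stretch is not the path's end: its energy stands 47.3 kcal/mol above the minimum at the product end of the path. For the step as drawn, the calculation gives a reaction energy of -1.8 kcal/mol in electronic energy between the minima at the two ends of the path at B3LYP-D3(BJ)/def2-SVP in the gas phase.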